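`C[C@H:1]1[CH:9]=[C:8](c2ccc(C#N)cc2)[CH2:7][C:6](=O)[O:5]1`

A methyl group and one hydrogen sit on C1 in `C[C@H:1]1[CH:9]=[C:8](c2ccc(C#N)cc2)[CH2:7][C:6](=O)[O:5]1>>C/[CH:1]=[CH:9]\[C:8](c1ccc(C#N)cc1)=[CH2:7].O=[C:6]=[O:5]`, and C8 carries a phenyl ring with a cyano group at its para position. C1 is the stereocentre of the reactant, and its other two partners are O5 and C9.

The step drawn here, read from left to right, is a retro-hetero-Diels-Alder loss of carbon dioxide from a 3,6-dihydro-2-pyranone to a diene.

What is the reactant? It is a six-membered ring of five carbons and one oxygen. Going round from C1, the ring atoms are C9, C8, C7, C6 and O5. C9 holds one hydrogen and a double bond to C8. C7 is a methylene group between C8 and C6. C6 carries a carbonyl oxygen and a single bond to O5.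

Which bonds break? Two bonds break, C7-C6 and C1-O5.

What becomes of C6 and O5? These two atoms and the carbonyl oxygen make up the carbon dioxide, and O5-C6 rises to a double bond.

What becomes of the four carbons of the chain? C1, C9, C8 and C7 make up the diene. C7-C8 rises to a double bond, C9-C1 rises to a double bond, and C8-C9 drops to a single bond.

What do the ends of the diene carry? C7 is a methylene end. C1 holds the methyl group and one hydrogen, and it is no stereocentre here. The C9-C1 double bond is drawn with the methyl group and C8 on the same side.

Every structure stays as optimised in the gas phase; a solvent model changes the energy alone; barriers are heights above the reactant at its lowest located minimum; the barriers told here are electronic energies, all at B3LYP-D3(BJ)/def2-SVP.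

For this step a barrier of 40.4 kcal/mol in a conductor-like polarizable continuum model of acetonitrile stands beside one of 41.1 kcal/mol in the SMD (solvation model based on density) continuum model of acetonitrile; that makes a shift of +0.7 kcal/mol.

With 493 steps of this class counted, the same change of model shifts the barrier by +0.7 kcal/mol in the median, and by +0.3 kcal/mol to +1.1 kcal/mol in eight of ten; this step, itself counted, lies within that span.

Turning to a further step of this class, add 0.7 kcal/mol to its barrier in the conductor-like model of acetonitrile to estimate the one in the SMD model of acetonitrile, in most cases within 0.4 kcal/mol (so far does the span reach from its median); the margin is as wide as the shift scatters in the class and says nothing of a model's accuracy; with 0.4 kcal/mol of margin on 0.7 kcal/mol, eight cases of ten share the sign of the shift, while its size runs from +0.3 kcal/mol to +1.1 kcal/mol.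

Put to this step, the rule gives 40.4 kcal/mol plus 0.7 kcal/mol, or 41.1 kcal/mol: to the tenth the barrier computed in the SMD model of acetonitrile; with nothing added the gap would be 0.7 kcal/mol.

How often such an estimate holds was counted on some computed cases of the class; for further cases it may hold less often.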